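The forecaster could see the drawn structures, the list of bonds that change, and the question; it could see no energy, no length and no bond order. The reactant `C[N:8]1N[C:1](=O)[CH2:4][C@@H:3]1C` is a five-membered ring that holds two adjacent nitrogen atoms and a carbonyl group. N8 bears a methyl group and is bonded to C3, which bears a methyl group of its own. C3 is bonded to the methylene carbon C4, and C4 to the carbonyl carbon C1. The products are `C[CH:3]=[CH2:4]` and the three-membered ring `C[N:8]1N[C:1]1=O`. Between reactant and products, C3-N8 breaks, C4-C1 breaks, and N8-C1 forms. C3-C4 rises to a double bond in the alkene. The whole step reads `C[N:8]1N[C:1](=O)[CH2:4][C@@H:3]1C>>C[CH:3]=[CH2:4].C[N:8]1N[C:1]1=O`.

The forecaster reasoned that the small ring on the product side would be costly and would keep little of the stabilisation of the amide group. It reasoned that two single bonds are given up in exchange for one single bond and one pi bond. The forecaster expected the back reaction to need a climb of its own, and it thought that no helpful orbital arrangement would ease the forward step. From these two parts the forecaster inferred where the forward barrier should lie. The transition state was expected to look like the products, because the forecaster thought the energy balance so unfavourable. For C3-N8 the forecaster expected a distance well beyond a bonding one, since it thought that the methyl group on C3 would support cationic or radical character there and that the lone pair on N8 would be turning toward C1. For N8-C1 the forecaster pictured the angle at the nitrogen between them as largely closed, so the distance should stand somewhat above its value in the finished three-membered ring.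

The RGD1 data set reports no path followed from this saddle point at a DFT level; it assigned the saddle point to this reaction with a trained classifier. The saddle point and the energies are the set's: electronic energies at B3LYP-D3/TZVP in the gas phase, each side as the set optimised it, each molecule on its own. Ours, at B3LYP-D3(BJ)/def2-SVP on the set's geometries, are the bond orders (Wiberg, IAO basis) and the IAO charges.

At the saddle point the reacting atoms N8, C1, C4 and C3 form a ring of four atoms. Across the new bond the optimised structure has an N8-C1 distance of 1.53 Å at the transition state. The forecast of 1.60 Å for N8-C1 is 0.07 Å longer than the calculated value and counts as a hit. The breaking bond to nitrogen comes next, with a C3-N8 distance of 2.17 Å. On that length, the forecast of 2.30 Å for C3-N8 is 0.13 Å longer than the calculated value and counts as a hit. The third changing bond shows a C4-C1 distance of 1.87 Å. The bond orders give the same three bonds in another measure: a bond order of 0.74 for N8-C1, a bond order of 0.50 for C4-C1 and a bond order of 0.26 for C3-N8. The bond of the alkene unit carries a bond order of 1.35 for C3-C4. As shares of each bond's change, N8-C1 has made 71% of its change in bond order, and C3-N8 has made 73% of its change in bond order. For the carbon-carbon bond, C4-C1 has made 48% of its change in bond order. On average the three forming and breaking bonds stand at 64% of their change in bond order. As to where the saddle point stands between the two sides, the blind forecast that the transition state would be late holds: the transition state is late.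

The energies remain. The balance of the two sides is a reaction energy of 54.6 kcal/mol. The way back has a 35.4 kcal/mol reverse barrier above the separate products. In the forward direction the calculation finds a barrier above the reactant that comes to 90.0 kcal/mol. The blind forecast of 97.0 kcal/mol for the barrier lies 7.0 kcal/mol over the calculated value.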